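`C/[CH:8]=[C:1](\C)[CH:5]=[CH2:2]`

Four carbons make up the ring in which the bonds change at the saddle point: C8, C1, C5 and C2. In the open-chain starting material `C/[CH:8]=[C:1](\C)[CH:5]=[CH2:2]` they lie in a row, C8 joined to C1, C1 to C5, and C5 to C2, with double bonds at both ends of the row and a single bond in the middle. C8 carries a methyl group, C1 carries another, and C2 is a plain methylene end. In `C[CH:8]1[CH2:2][CH:5]=[C:1]1C` the two ends of that row are tied to each other. C8-C2 forms. C1-C8 drops to a single bond, C1-C5 rises to a double bond, and C5-C2 drops to a single bond. What comes out is a cyclobutene with both methyl groups still in place, one on the double bond and one on the saturated carbon next to it.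

For anyone planning to use such a ring closure, the number that matters is the height of the climb. How high is it, and how much does the answer depend on the level chosen for the energy? A word on conventions comes before any number: unless something else is named, an energy here is an electronic energy at B3LYP-D3(BJ)/def2-SVP in the gas phase, and a barrier is counted from the minimum at the reactant end of the path. The saddle point and the two minima were located at B3LYP-D3(BJ)/def2-SVP, and the other levels are single points on those structures.

For the closure of this diene, with the saddle point and the minima on both sides kept as optimised at B3LYP-D3(BJ)/def2-SVP, the barrier in electronic energy above the minimum at the reactant end of the path in the gas phase comes to 40.9 kcal/mol at B3LYP-D3(BJ)/def2-SVP, 41.3 kcal/mol at B3LYP/def2-SVP, 42.3 kcal/mol at M06-2X/def2-TZVP and 41.2 kcal/mol at ωB97M-V/def2-TZVP. What does the dispersion term do to the climb? Here, at B3LYP-D3(BJ)/def2-SVP, in electronic energy, the D3(BJ) dispersion term moves the barrier, counted from the minimum at the reactant end of the path, by 0.4 kcal/mol, which counts as about the same. Next in line is the first of the two levels with the other basis set, where in electronic energy in the gas phase, the change from B3LYP-D3(BJ)/def2-SVP to M06-2X/def2-TZVP//B3LYP-D3(BJ)/def2-SVP raises the barrier, counted from the minimum at the reactant end of the path, by 1.4 kcal/mol. For the remaining level, in electronic energy in the gas phase, the change from B3LYP-D3(BJ)/def2-SVP to ωB97M-V/def2-TZVP//B3LYP-D3(BJ)/def2-SVP moves the barrier, counted from the minimum at the reactant end of the path, by 0.4 kcal/mol, which counts as about the same.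

And where does the cyclobutene lie against the open diene? The geometry's own level returns a reaction energy in electronic energy between the minima at the two ends of the path at B3LYP-D3(BJ)/def2-SVP in the gas phase that comes to 6.0 kcal/mol. The single points then yield a reaction energy in electronic energy between the minima at the two ends of the path at M06-2X/def2-TZVP//B3LYP-D3(BJ)/def2-SVP in the gas phase that comes to 5.4 kcal/mol. The remaining single points yield a reaction energy in electronic energy between the minima at the two ends of the path at ωB97M-V/def2-TZVP//B3LYP-D3(BJ)/def2-SVP in the gas phase that comes to 4.1 kcal/mol.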